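Which number is the barrier of `Clc1ccccc1[C:6]1=[CH:2][CH2:3]O[CH2:9]1>>Clc1ccccc1-[c:6]1[cH:2][cH:3]o[cH:9]1.[H][H]`, and how high does it come out in each kind of energy?

The ring has five members, one of them oxygen. The oxygen is bonded to C3 and C9, and each of these carbons carries a hydrogen that leaves, H3 on C3 and H9 on C9. C6 bears the chlorophenyl group and is doubly bonded to C2. Reading across the arrow, the H3-H9 bond forms, the C3-H3 and C9-H9 bonds break, C3-C2 and C6-C9 each rise to a double bond, and C2-C6 drops to a single bond.

The step drawn here, read from left to right, is a loss of dihydrogen from a five-membered ring (a 1,4-elimination across the ring).

From the structures one would expect a single transition state and a costly climb. The forecaster reasoned that two strong carbon-hydrogen bonds had to be well broken before the new bond and the aromatic ring were established. The forecaster judged that the oxygen would do little to help. It thought the chlorophenyl group a spectator. For the whole reaction, the forecaster reasoned that two carbon-hydrogen bonds would be traded for one new bond between the hydrogens, one new carbon-carbon pi bond and the gain of an aromatic ring. Releasing dihydrogen should be uphill, and the forecaster argued that the aromatic gain would leave that standing.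

Energies are given in electronic energy at ωB97M-V/def2-TZVP//B3LYP-D3(BJ)/def2-SVP in the gas phase, unless something else is named, and a barrier is counted from the reactant at its lowest located minimum. For the saddle point, the calculation finds a 53.1 kcal/mol barrier in electronic energy above the reactant at its lowest located minimum at ωB97M-V/def2-TZVP//B3LYP-D3(BJ)/def2-SVP in the gas phase. The blind forecast of 47.0 kcal/mol for the barrier in electronic energy above the reactant at its lowest located minimum at ωB97M-V/def2-TZVP//B3LYP-D3(BJ)/def2-SVP in the gas phase came out 6.1 kcal/mol too low. Between the two sides, the computed result is a reaction energy in electronic energy between the separate, relaxed molecules of the two sides at ωB97M-V/def2-TZVP//B3LYP-D3(BJ)/def2-SVP in the gas phase that comes to 13.8 kcal/mol. The blind forecast of 15.0 kcal/mol for the reaction energy in electronic energy between the separate, relaxed molecules of the two sides at ωB97M-V/def2-TZVP//B3LYP-D3(BJ)/def2-SVP in the gas phase came out 1.2 kcal/mol too high, which counts as a hit.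

The same saddle point carries a different number in each kind of energy. With the vibrational ground state included, the answer is a 48.5 kcal/mol barrier in electronic energy with zero-point energy above the reactant at its lowest located minimum at ωB97M-V/def2-TZVP//B3LYP-D3(BJ)/def2-SVP in the gas phase. The next kind gives a 48.0 kcal/mol barrier in enthalpy above the reactant at its lowest located minimum at ωB97M-V/def2-TZVP//B3LYP-D3(BJ)/def2-SVP in the gas phase. Passing on to the harmonic treatment of the free energy, the answer is a 49.5 kcal/mol barrier in free energy (harmonic, 1 atm) above the reactant at its lowest located minimum at ωB97M-V/def2-TZVP//B3LYP-D3(BJ)/def2-SVP in the gas phase. Treating the low modes separately yields a 49.2 kcal/mol barrier in free energy (low modes after Grimme, 1 atm) above the reactant at its lowest located minimum at ωB97M-V/def2-TZVP//B3LYP-D3(BJ)/def2-SVP in the gas phase.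

The standard state of a free energy names the reference at which each species is counted: a fixed pressure for a gas, a fixed concentration for a dissolved species. On the concentration reference, the harmonic treatment gives a 49.5 kcal/mol barrier in free energy (harmonic, 1 M) above the reactant at its lowest located minimum at ωB97M-V/def2-TZVP//B3LYP-D3(BJ)/def2-SVP in the gas phase, and the low-mode treatment gives a 49.2 kcal/mol barrier in free energy (low modes after Grimme, 1 M) above the reactant at its lowest located minimum at ωB97M-V/def2-TZVP//B3LYP-D3(BJ)/def2-SVP in the gas phase.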